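The reactant `CC1(/[N:8]=[CH:6]\N)CC1O` carries an amidine unit on a three-membered carbon ring. The imine nitrogen N8 is bonded to a ring carbon that also bears a methyl group, and a neighbouring ring carbon bears a hydroxyl group. The central carbon C6 is double-bonded to N8, carries an amino group, and holds the hydrogen H6. In the product `CC1([NH:8][C-:6]=[NH2+])CC1O` that hydrogen sits on N8, C6 is drawn with a negative formal charge, and the former amino nitrogen is drawn with a positive one. With labels the step is `CC1(/[N:8]=[CH:6]\N)CC1O>>CC1([NH:8][C-:6]=[NH2+])CC1O`. The bond C6-H6 breaks and the bond N8-H6 forms. H6 moves between two atoms that are themselves bonded, so the reacting atoms C6, H6 and N8 close a ring of three atoms at the transition state.

From the structures alone, a forecaster expected a very costly shift. The forecaster reasoned that a three-centre arrangement would leave the hydrogen only partly bonded to either heavy atom. It reasoned further that C6 could support little negative charge until its lone pair was built up. The amino group was thought to help only slightly, and the ring and the hydroxyl group were expected to contribute nothing. The forecaster judged the product to be high in energy, so the transition state should resemble it and lie late. The forecaster also argued that the hydrogen would have to detach from C6 substantially to reach the lone-pair region of N8, so that C6-H6 would change before N8-H6. The path was expected to be a single motion over one saddle, with no plateau on the way.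

Two conventions come before the numbers. For energies, unless something else is named, an energy here is an electronic energy at B3LYP-D3(BJ)/def2-SVP in the gas phase, and a barrier is counted from the minimum at the reactant end of the path. For bonding, bond orders are Wiberg bond orders in the IAO basis.

The path is followed from the reactant end, with attention on where H6 stands between its two partners. In the calculation, at 31% of the stretch of the path in which the bonds change the electronic energy at B3LYP-D3(BJ)/def2-SVP in the gas phase is 68.3 kcal/mol above the minimum at the reactant end of the path, with N8-H6 at 1.37 Å (bond order 0.24), C6-H6 at 1.22 Å (0.65). The next thing to look for is the top of the profile. The saddle point corresponds to a 71.7 kcal/mol barrier in electronic energy above the minimum at the reactant end of the path at B3LYP-D3(BJ)/def2-SVP in the gas phase. A single-point energy on the same geometry yields a 70.8 kcal/mol barrier in electronic energy above the minimum at the reactant end of the path at ωB97M-V/def2-TZVP//B3LYP-D3(BJ)/def2-SVP in the gas phase. As to the height, the blind forecast of 75.0 kcal/mol for the barrier in electronic energy above the minimum at the reactant end of the path at B3LYP-D3(BJ)/def2-SVP in the gas phase lies 3.3 kcal/mol over the calculated value. Where does the saddle lie within the bond changes? The blind forecast that the transition state would be late does not hold: judged by how far the bond changes have come, the transition state is central.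

Beyond the top, what remains to inspect is the position of H6 at the product end of the stretch. There, at 99% of the stretch of the path in which the bonds change the electronic energy at B3LYP-D3(BJ)/def2-SVP in the gas phase is 45.1 kcal/mol above the minimum at the reactant end of the path, with N8-H6 at 1.04 Å (bond order 0.84), C6-H6 at 1.65 Å (0.04).

Two questions on the course of the bond changes remain. On the sequence of the two bonds to H6, the blind forecast that C6-H6 would change before N8-H6 along the path stays open: the calculation does not settle it. The forecast that the path would run in one stage holds: along the path the bonds change in one stage.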